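Question: for the step `C=[C:2]([O:3]C)[C:5](C)=[CH2:8]>>C=[C:2]=[C:5](C)[CH2:8][O:3]C`, how high is the barrier, how long are the two changing carbon-oxygen bonds at the saddle point, and where along the path does the saddle point lie?

The forecaster pictured a shift of the methoxy group from one end of a three-carbon unit to the other. In the drawn structures, `[CH2:8]=[C:5](C)[C:2](=C)[O:3]C` carries the methoxy oxygen O3 on C2, and `C=[C:2]=[C:5](C)[CH2:8][O:3]C` carries it on C8. C2-O3 breaks and C8-O3 forms. C5-C8 drops to a single bond and C2-C5 rises to a double bond, which makes C2 the middle carbon of an allene. The reacting atoms C2, C5, C8 and O3 form a ring of four atoms at the transition state.

The forecaster reasoned that a shift of this kind should be difficult. It reasoned that the oxygen would have to bridge two carbons lying widely apart, and that the overlap at the saddle point should be poor. The forecaster thought that the oxygen lone pairs stabilise the starting enol ether through conjugation with the diene, so that giving up this conjugation would cost extra energy. The forecaster judged the methyl group on C5 to be a spectator. From all this a high barrier was expected. Both carbon-oxygen contacts were expected to be stretched beyond a normal single bond. The forecaster argued that a cumulated product should be less stable than the conjugated diene, so that the step should cost energy. The forecaster concluded that the saddle point would then look like the product, and that it would come late along the path.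

Now the answer from the calculation, starting with geometry. The optimised saddle point has a single imaginary frequency of 710i cm-1, and the path has a single stage. The bond that forms comes out as C8-O3 at 1.73 Å at the transition state, against C8-O3 at 1.40 Å at the product end of the path. For this contact, the blind forecast of 2.05 Å for C8-O3 at the transition state is 0.32 Å longer than the calculated value. The bond that breaks starts as C2-O3 at 1.36 Å at the reactant end of the path and appears as C2-O3 at 1.64 Å at the transition state. The forecast of 2.15 Å for C2-O3 is 0.51 Å longer than the calculated value.

Next the energy, with its convention stated: the level is ωB97M-V/def2-TZVP//B3LYP-D3(BJ)/def2-SVP in the gas phase and the energies are given in electronic energy, unless something else is named; a barrier is counted from the minimum at the reactant end of the path. The two ends of the path are separated by a 20.0 kcal/mol reaction energy in electronic energy between the minima at the two ends of the path at ωB97M-V/def2-TZVP//B3LYP-D3(BJ)/def2-SVP in the gas phase. The climb to the saddle point is a barrier in electronic energy above the minimum at the reactant end of the path at ωB97M-V/def2-TZVP//B3LYP-D3(BJ)/def2-SVP in the gas phase that comes to 81.7 kcal/mol. On the height of that climb, the blind forecast of 47.0 kcal/mol for the barrier in electronic energy above the minimum at the reactant end of the path at ωB97M-V/def2-TZVP//B3LYP-D3(BJ)/def2-SVP in the gas phase lies 34.7 kcal/mol under the calculated value.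

The remaining part of the question is the position of the saddle point, and it is answered through bond orders; by bond order is meant the Wiberg bond order in the IAO basis, by charge the IAO charge, at B3LYP-D3(BJ)/def2-SVP. In the computed structure, C8-O3 has made 62% of its change in bond order at the transition state, and C2-O3 has made 40% of its change in bond order. Over the pair, the two forming and breaking bonds have made 51% of their change in bond order on average. As to the position, the blind forecast that the transition state would be late does not hold: this is a central transition state.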